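`C[c:4]1[n:2][n:11][cH:7][n:5][n:3]1.C/[CH:1]=[CH:8]/C>>C[C@@:4]12[N:2]=[N:11][C@@H:7]([N:5]=[N:3]1)[C@@H:8](C)[C@@H:1]2C`

`C[c:4]1[n:2][n:11][cH:7][n:5][n:3]1.COB(OC)/[CH:1]=[CH:8]/C>>COB(OC)[C@@H:1]1[C@:4]2(C)[N:2]=[N:11][C@@H:7]([N:5]=[N:3]2)[C@H:8]1C`

The pair shown is made of two reactions of a single class: each time, from left to right as drawn, a Diels-Alder reaction of an azine with an alkene or allene.

The methyl member and the dimethoxyboryl member share one left-hand component, the azine: a six-membered ring of four nitrogen atoms and two carbon atoms, running C4, N2, N11, C7, N5, N3, with a methyl group on C4 and a hydrogen on C7. Its partner in each member is an open-chain alkene with the double bond C1-C8 and a methyl group on C8. On the right-hand side of each member stands a single bicyclic molecule, in which C4 and C7 are bridgeheads joined by three bridges of two atoms each: N2-N11, N3-N5 and C1-C8. That side has two new carbon-carbon bonds that the left-hand side lacks: C4-C1 and C7-C8. The C1-C8 double bond of the left-hand side drops to a single bond. In the azine ring, C4-N2, C4-N3, N5-C7 and N11-C7 each drop to a single bond, while N2-N11 and N3-N5 rise to double bonds. The one group that differs stands on C1: in the methyl member it is a methyl group, in the dimethoxyboryl member a boron atom bearing two methoxy groups and bonded to C1 through boron. On the left-hand side this group sits directly on C1, an atom of the alkene double bond. On the right-hand side it sits on the same atom, which now carries the new bond C4-C1 and stands next to C4 and C8.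

Reaction energies are ranked with their signs, the more negative being the lower, and not ranked at 1.0 kcal/mol or less apart; either member's reaction energy is a difference between the separate, relaxed molecules of the two sides: right-hand side less left-hand side; the reaction energies compared are electronic ones, for the gas phase; at neither level is a structure relaxed again: reactants and products stand as optimised at B3LYP-D3(BJ)/def2-SVP.

Taken at B3LYP-D3(BJ)/def2-SVP, the reaction energy is -21.5 kcal/mol in the methyl member's case and -19.8 kcal/mol in the dimethoxyboryl member's; the methyl member's reaction energy is the lower of the two, by 1.7 kcal/mol.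

The methyl member has a reaction energy of -25.3 kcal/mol at ωB97M-V/def2-TZVP, the dimethoxyboryl member one of -22.7 kcal/mol: a difference of 2.6 kcal/mol, and the methyl member lies lower.

The difference, the dimethoxyboryl member's reaction energy less the methyl member's, is itself a reaction energy: that of a formal exchange, the dimethoxyboryl member's reaction run forwards and the methyl member's run backwards.

Between B3LYP-D3(BJ)/def2-SVP and ωB97M-V/def2-TZVP the shifts in reaction energy are -3.8 kcal/mol for the methyl member, -2.9 kcal/mol for the dimethoxyboryl member; the difference reads +1.7 kcal/mol at B3LYP-D3(BJ)/def2-SVP and +2.6 kcal/mol at ωB97M-V/def2-TZVP and so changes by 0.9 kcal/mol.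

For 319 counted pairs from 277 reactions of the class, this change of level shifts a reaction energy by 3.7 kcal/mol and the difference within a pair by 0.6 kcal/mol, median sizes; in eight pairs out of ten the difference changes by at most 1.2 kcal/mol; ranking is possible at B3LYP-D3(BJ)/def2-SVP for 233 pairs: at ωB97M-V/def2-TZVP the ranking comes out the same in 198, opposite in 1, too close to call in 34; this pair is one of the pairs counted for the class.

If a further pair from the class is to be judged, the difference at B3LYP-D3(BJ)/def2-SVP serves as the estimate at ωB97M-V/def2-TZVP, to within 1.2 kcal/mol eight times out of ten; of the 233 ranked pairs the ranking survives in 198; single reaction energies are shifted at least twice as much, 3.7 kcal/mol against 0.6 kcal/mol in the median; the 1.2 kcal/mol reflects how the differences scatter, not how accurate either level is.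

Held against that rule, this pair's difference changes by 0.9 kcal/mol, within the rule's 1.2 kcal/mol; the ranking is the same both times: the methyl member lies lower at B3LYP-D3(BJ)/def2-SVP and at ωB97M-V/def2-TZVP.

How often such an estimate holds was counted on some computed cases of the class; for further cases it may hold less often.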